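Two bonds have to break in `C[C@@H:9]1[N:3]=[N:6][CH2:7][CH:2]=[C:5]1Oc1ccccc1>>C/[CH:9]=[C:5](\Oc1ccccc1)[CH:2]=[CH2:7].[N:3]#[N:6]`: C9-N3 and C7-N6. Reading the drawing, C9-C5 rises to a double bond, C2-C7 rises to a double bond and C5-C2 drops to a single bond, while N6-N3 goes from the double bond of the ring to the triple bond of the departing molecule. C9 carries the methyl group and C5 the phenoxy group, and both atoms stay in the chain of the diene.

The step drawn here, read from left to right, is a retro-Diels-Alder loss of dinitrogen from a 3,6-dihydropyridazine to a diene.

We keep one set of structures on the board throughout: the saddle point and the minima on both sides are optimised at B3LYP-D3(BJ)/def2-SVP in the gas phase, and every other level we name is a single point on those geometries. Two things are open. How high does the saddle point stand above the reactant, and how much energy separates the two sides? And how far do those numbers differ from one level to another?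

Unless something else is named, an energy here is an electronic energy at B3LYP-D3(BJ)/def2-SVP in the gas phase, and a barrier is counted from the reactant at its lowest located minimum. The molecule faces an 8.1 kcal/mol barrier in electronic energy above the reactant at its lowest located minimum at B3LYP-D3(BJ)/def2-SVP in the gas phase. Going all the way to the diene and dinitrogen, it ends with a -33.6 kcal/mol reaction energy in electronic energy between the separate, relaxed molecules of the two sides at B3LYP-D3(BJ)/def2-SVP in the gas phase.

Now we keep the basis set and take away the dispersion term. This leaves the molecule with a 9.0 kcal/mol barrier in electronic energy above the reactant at its lowest located minimum at B3LYP/def2-SVP//B3LYP-D3(BJ)/def2-SVP in the gas phase. For the two sides we write down a -37.2 kcal/mol reaction energy in electronic energy between the separate, relaxed molecules of the two sides at B3LYP/def2-SVP//B3LYP-D3(BJ)/def2-SVP in the gas phase. Set against B3LYP-D3(BJ)/def2-SVP, B3LYP/def2-SVP//B3LYP-D3(BJ)/def2-SVP moves the barrier, counted from the reactant at its lowest located minimum, by 0.9 kcal/mol, which counts as about the same, both in electronic energy in the gas phase.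

Next we restore the dispersion term and exchange the basis set. Our molecule now faces a 7.7 kcal/mol barrier in electronic energy above the reactant at its lowest located minimum at B3LYP-D3(BJ)/6-31G(d)//B3LYP-D3(BJ)/def2-SVP in the gas phase. Beside it on the board goes a -32.0 kcal/mol reaction energy in electronic energy between the separate, relaxed molecules of the two sides at B3LYP-D3(BJ)/6-31G(d)//B3LYP-D3(BJ)/def2-SVP in the gas phase. Set against B3LYP-D3(BJ)/def2-SVP, B3LYP-D3(BJ)/6-31G(d)//B3LYP-D3(BJ)/def2-SVP moves the barrier, counted from the reactant at its lowest located minimum, by 0.5 kcal/mol, which counts as about the same, both in electronic energy in the gas phase.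

Now we change both functional and basis set. The calculation has an 11.0 kcal/mol barrier in electronic energy above the reactant at its lowest located minimum at M06-2X/def2-TZVP//B3LYP-D3(BJ)/def2-SVP in the gas phase. The two sides stand at a -39.1 kcal/mol reaction energy in electronic energy between the separate, relaxed molecules of the two sides at M06-2X/def2-TZVP//B3LYP-D3(BJ)/def2-SVP in the gas phase. Set against B3LYP-D3(BJ)/def2-SVP, M06-2X/def2-TZVP//B3LYP-D3(BJ)/def2-SVP raises the barrier, counted from the reactant at its lowest located minimum, by 2.9 kcal/mol, both in electronic energy in the gas phase.

We stay with that basis set and change the functional once again. Up on the board goes an 11.2 kcal/mol barrier in electronic energy above the reactant at its lowest located minimum at PBE0-D3(BJ)/def2-TZVP//B3LYP-D3(BJ)/def2-SVP in the gas phase. Next to it we write a -29.9 kcal/mol reaction energy in electronic energy between the separate, relaxed molecules of the two sides at PBE0-D3(BJ)/def2-TZVP//B3LYP-D3(BJ)/def2-SVP in the gas phase. Set against B3LYP-D3(BJ)/def2-SVP, PBE0-D3(BJ)/def2-TZVP//B3LYP-D3(BJ)/def2-SVP raises the barrier, counted from the reactant at its lowest located minimum, by 3.0 kcal/mol, both in electronic energy in the gas phase.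

We return to the starting basis set for the last functional on our list. The step now shows a 13.8 kcal/mol barrier in electronic energy above the reactant at its lowest located minimum at ωB97X-D/def2-SVP//B3LYP-D3(BJ)/def2-SVP in the gas phase. For the two sides the entry is a -30.8 kcal/mol reaction energy in electronic energy between the separate, relaxed molecules of the two sides at ωB97X-D/def2-SVP//B3LYP-D3(BJ)/def2-SVP in the gas phase. Set against B3LYP-D3(BJ)/def2-SVP, ωB97X-D/def2-SVP//B3LYP-D3(BJ)/def2-SVP raises the barrier, counted from the reactant at its lowest located minimum, by 5.7 kcal/mol, both in electronic energy in the gas phase.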